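The step is drawn as `[Ni:4]([Br:3])(<-[P:1](C1CCCCC1)(C1CCCCC1)C1CCCCC1)[CH2:2][CH2:6]c1cc(-c2coc3c(c(c(cc3c2=O)OC)O)Cl)cc(Cl)c1O>>[NiH:4]<-1([Br:3])(<-[CH2:2]=[CH:6]1c1c(O)c(cc(c1)-c1c(=O)c2c(c(Cl)c(O)c(c2)OC)oc1)Cl)<-[P:1](C1CCCCC1)(C1CCCCC1)C1CCCCC1`. Reading starts at the far end of the organic ligand, with a benzene ring fused to a pyranone ring. The benzene ring bears a chloro group, a hydroxy group and a methoxy group on neighbouring carbons, in that order, and the pyranone ring holds a ketone and a ring oxygen. The pyranone carbon next to the ketone carbon is bonded to another benzene ring, a phenol with a chloro group on the carbon beside the hydroxy carbon. The carbon on the other side of the hydroxy carbon is bonded to C6, which carries H6 and is bonded to C2, and C2 is bonded to Ni4. What happens here is the loss of a beta hydrogen from a nickel alkyl to the metal. At the start Ni4 holds tricyclohexylphosphine and bromide. The end structure keeps P1 and Br3 on Ni4. The energies and coordinates are those of a neural network potential, OrbMol v2. By the drawing, Ni4-H6 forms, and C6-H6 breaks; C6 joins Ni4 as part of the bound alkene. Which atoms does the metal touch before the step begins? Though it is not drawn, at the start H6 and C6 are already held by Ni4, an agostic contact. How do the groups on Ni4 sit relative to one another, and does another arrangement enter the account? On Ni4, C2 lies opposite P1 at the start and the former H6 opposite Br3 at the end; rearranged forms were not examined. Which spin state do the structures carry? All three points were computed with paired spins, as a singlet. Which lengths describe the moving hydrogen on the metal side? Ni4-H6 is 1.60 Å in the starting form, 1.44 Å at the top of the barrier and 1.44 Å in the final form. What of the carbon-hydrogen bond that breaks, and of its carbon? In the starting form C6-H6 comes to 1.24 Å, and in the starting form Ni4-C6 measures 2.10 Å. The saddle-point length of C6-H6 is left out, as the method fixes it less well. In the starting form Ni4-C2 is 1.89 Å, at the top of the barrier 2.01 Å. C2-C6 measures 1.39 Å at the top of the barrier, against 1.47 Å in the starting form and 1.36 Å in the final form. What do the other ligands do along the way? Ni4-P1 is 2.25 Å in the starting form, 2.19 Å at the top of the barrier and 2.15 Å in the final form; Ni4-Br3 is 2.31 Å in the starting form, 2.36 Å at the top of the barrier and 2.38 Å in the final form. OrbMol v2 approximates ωB97M-V/def2-TZVPD; a small network taught at that level on like steps corrected the electronic energies. Zero-point energy is missing from the electronic energies, while a hydrogen moves in this step. Barriers are counted from the starting minimum, in gas-phase electronic energy, where nothing else is named. The step passes over a saddle point 1.7 kcal/mol above the start in electronic energy. The barrier belongs to one initial conformer. Its companion figure is 1.4 kcal/mol as the free energy of activation at 298 K and one atmosphere (Grimme's treatment of low modes). Thermal terms come from the uncorrected potential. Which end of the step lies lower? End minus start is 0.3 kcal/mol in electronic energy, too little to call one the lower. The free energy of the step at 298 K comes to 0.2 kcal/mol. In one direction, forward or back, the barrier lies near the error of the method.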